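`c1coc([C:9]2=[CH:5][CH2:6][N:1]=[N:4][CH2:8]2)c1`

C8-N4 and C6-N1: what becomes of these two bonds in `c1coc([C:9]2=[CH:5][CH2:6][N:1]=[N:4][CH2:8]2)c1>>c1coc([C:9]([CH:5]=[CH2:6])=[CH2:8])c1.[N:4]#[N:1]`? As drawn, from left to right, this step is a retro-Diels-Alder loss of dinitrogen from a 3,6-dihydropyridazine to a diene. Both of them break. And what forms? As drawn, you find no new bond between atoms that were apart. What is the reactant, then? It is a six-membered ring, running C9, C5, C6, N1, N4, C8 and back to C9, with one double bond between the two nitrogens and another between C9 and C5. What sits at the reacting atoms? C6 and C8 are methylene carbons, each joined to one nitrogen; C5 carries one hydrogen; C9 carries the furan ring, attached through the furan carbon next to its oxygen. And the products? N1 and N4 leave as dinitrogen, their double bond becoming a triple bond. The other product is the diene, an open chain running C8, C9, C5, C6: C8-C9 rises to a double bond, C5-C6 rises to a double bond, and C9-C5 drops to a single bond. All barriers rest on electronic energies from B3LYP-D3(BJ)/def2-SVP; nothing was optimised in a solvent model: the gas-phase geometries are kept, and the energy in such a model is computed on them as they are; each barrier stands above the reactant at its lowest located minimum. This step's barrier is 10.5 kcal/mol in the gas phase and 11.6 kcal/mol in a conductor-like polarizable continuum model of toluene, a shift of +1.1 kcal/mol with the change of medium. Looking at all 345 counted steps of this class, the shift of the barrier has +1.0 kcal/mol as its median and +0.5 kcal/mol to +1.2 kcal/mol as the span of eight in ten; this step belongs to those counted and lies within that span. If a further step of this class is in question, the class's rule gives that step's barrier in the conductor-like model of toluene as the one in the gas phase plus 1.0 kcal/mol; the margin that goes with the estimate is 0.5 kcal/mol (so far does the span reach from its median); the margin tells how well the one medium's barrier can stand in for the other's, nothing on the continuum model's accuracy. With this step's own numbers the rule reads 10.5 kcal/mol plus 1.0 kcal/mol, or 11.5 kcal/mol; in the conductor-like model of toluene the calculation finds 11.6 kcal/mol; the gap, 0.1 kcal/mol, lies inside the margin; without the 1.0 kcal/mol of the rule the gap is 1.1 kcal/mol.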